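Two bonds are at issue in `N1C([C@H]2[C@@H]3[N:3](CC=C[C@@H]3O[C@]2([C@@H]1C(O)=O)CC(=O)O)CCC[CH2:9][Br:7])=O>>C(=O)(O)[C@@H]1NC([C@H]2[C@H]3[C@@H](O[C@]21CC(=O)O)C=CC[N+:3]13[CH2:9]CCC1)=O.[Br-:7]`: N3-C9 has to form and C9-Br7 has to break. The drawing shows a cyclisation in which an amine expels bromide from its own chain. C9 is a methylene carbon bearing Br7, and three further methylene groups link it to N3. In the reactant N3 has three carbon neighbours: the chain, a ring methylene attached to a carbon-carbon double bond, and a ring methine. Two carboxylic acid groups and a ring amide stand elsewhere in the skeleton, on no reacting atom. The product carries one ring that the reactant lacks, a five-membered one. N3 bears a formal positive charge in the product, and Br7 is a bromide anion, so the neutral reactant gives two charged species.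

How long are the two bonds at the transition state? The calculation finds C9-Br7 measuring 1.96 Å at the reactant end of the path. The saddle point itself has an N3-C9 separation of 2.04 Å and C9-Br7 at 2.53 Å in the transition structure. For the new bond the optimised structure has N3-C9 measuring 1.54 Å at the path's end. The Wiberg bond orders are those of GFN2-xTB. What bond orders do the two bonds carry at the saddle point? The computation finds N3-C9 with a bond order of 0.33 at the saddle point and C9-Br7 with a bond order of 0.53.

How high is the barrier, and what reaction energy does the step carry? Behind the geometries and energies stands OrbMol v2, a neural network potential. Barriers start from the minimum at the start of the path, in gas-phase electronic energy, unless noted. The step comes with a barrier of 24.9 kcal/mol. Computed for the same step is a 9.7 kcal/mol reaction energy between the minima at either end, the products staying together as an ion pair. The path was traced from one initial conformer. The potential imitates ωB97M-V/def2-TZVPD. The uphill reaction energy belongs to the gas phase. A polar solvent stabilises the ammonium and bromide ions, and there such a ring closure runs downhill.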